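Two new bonds have to be made in `Fc1ccc([N:9]=[N+:5]=[N-:1])cc1.CCS(=O)(=O)[C:8]#[N:3]>>CCS(=O)(=O)[c:8]1[n:9](-c2ccc(F)cc2)[n:5][n:1][n:3]1`: N9-C8, from the substituted end of the azide to the carbon of the cyano group, and N1-N3, from the terminal azide nitrogen to the cyano nitrogen. The step drawn here, read from left to right, is a 1,3-dipolar cycloaddition of an organic azide to a cyano group. On the left, N9 carries the fluorophenyl ring and is bonded to N5, the central nitrogen with the formal positive charge, and N5 is bonded to N1, the terminal nitrogen with the formal negative charge. In the other partner, C8 carries the ethylsulfonyl group and is triply bonded to N3. Going round the product ring gives C8, N9, N5, N1, N3 and back to C8, a five-membered ring of four nitrogens and one carbon. The fluorophenyl ring stays on N9 and the ethylsulfonyl group stays on C8. Every atom of the two reactants ends up in the one product.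

The saddle point and the minima on both sides were optimised at B3LYP-D3(BJ)/def2-SVP. Energies at PBE0-D3(BJ)/def2-TZVP and at ωB97X-D/6-311+G(d,p) are single points on those structures. Several questions are open. What happens to the barrier when the first of these two levels replaces the level of the geometry? In which direction does it shift, and by how much? What does the second level do? And how high is the barrier at each of the three?

Unless something else is named, barriers are counted from the separated molecules and given in electronic energy, in the gas phase, at B3LYP-D3(BJ)/def2-SVP. From B3LYP-D3(BJ)/def2-SVP to PBE0-D3(BJ)/def2-TZVP//B3LYP-D3(BJ)/def2-SVP the barrier, counted from the separated molecules, rises by 5.6 kcal/mol; both barriers are in electronic energy in the gas phase. Turning to the second single-point level, from B3LYP-D3(BJ)/def2-SVP to ωB97X-D/6-311+G(d,p)//B3LYP-D3(BJ)/def2-SVP the barrier, counted from the separated molecules, rises by 6.6 kcal/mol; both barriers are in electronic energy in the gas phase. As for the heights themselves, keeping the structures of the saddle point and of the minima on both sides as B3LYP-D3(BJ)/def2-SVP gave them, the barrier in electronic energy above the separated molecules in the gas phase is 8.9 kcal/mol at B3LYP-D3(BJ)/def2-SVP, 14.5 kcal/mol at PBE0-D3(BJ)/def2-TZVP and 15.5 kcal/mol at ωB97X-D/6-311+G(d,p).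

The two ends of the step remain, with the open azide and cyano group on one side and the closed ring on the other. The calculation yields a reaction energy of -39.2 kcal/mol between the separate, relaxed molecules of the two sides, in electronic energy at B3LYP-D3(BJ)/def2-SVP in the gas phase. Alongside it stands a reaction energy of -41.0 kcal/mol between the separate, relaxed molecules of the two sides, in electronic energy at PBE0-D3(BJ)/def2-TZVP//B3LYP-D3(BJ)/def2-SVP in the gas phase. Then comes a reaction energy of -39.4 kcal/mol between the separate, relaxed molecules of the two sides, in electronic energy at ωB97X-D/6-311+G(d,p)//B3LYP-D3(BJ)/def2-SVP in the gas phase.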